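Let us look at what we have on the board: `[H]/N=[CH:4]/[CH:8](C(=C)C)[C-:7]=[NH2+:9]` on the left and `[H]/N=[CH:4]/[C:7]([NH2:9])=[CH:8]/C(=C)C` on the right. C8 carries a hydrogen and the isopropenyl group, and it is bonded to two further carbons: C4, the carbon of the imine, and C7. C7 bears the formal negative charge and a double bond to N9, and N9 bears the formal positive charge and two hydrogens. Reading across the arrow, C7-C4 forms and C8-C4 breaks, so the imine carbon moves from C8 to its neighbour. In the same step C7-N9 drops to a single bond and C7-C8 rises to a double bond, and the formal charges are gone from the drawing. At the saddle point C4, C7 and C8 form a ring of three atoms, and C7-N9 lies outside it.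

We have that saddle point and the minima on both sides as optimised at B3LYP-D3(BJ)/def2-SVP in the gas phase; every other level is a single point on those geometries. How high is the barrier to this shift? And how far does the number differ from level to level? For the numbers to come, the level is B3LYP-D3(BJ)/def2-SVP in the gas phase and the energies are given in electronic energy, unless something else is named; a barrier is counted from the minimum at the reactant end of the path. We begin with the level that shares its basis set with the geometry's own. Set against B3LYP-D3(BJ)/def2-SVP, B3LYP/def2-SVP//B3LYP-D3(BJ)/def2-SVP moves the barrier, counted from the minimum at the reactant end of the path, by 0.5 kcal/mol, which counts as about the same, both in electronic energy in the gas phase. Then we take the level that differs in functional and in basis set. Set against B3LYP-D3(BJ)/def2-SVP, M06-2X/def2-TZVP//B3LYP-D3(BJ)/def2-SVP moves the barrier, counted from the minimum at the reactant end of the path, by 0.3 kcal/mol, which counts as about the same, both in electronic energy in the gas phase. With those shifts on the board, we can write up the barriers themselves. In the calculation, the barrier in electronic energy above the minimum at the reactant end of the path in the gas phase, always with the saddle point and the minima on both sides as optimised at B3LYP-D3(BJ)/def2-SVP, comes to 28.1 kcal/mol at B3LYP-D3(BJ)/def2-SVP, 27.6 kcal/mol at B3LYP/def2-SVP and 28.4 kcal/mol at M06-2X/def2-TZVP.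

Now the two ends of the path, and what separates them. We start with a reaction energy in electronic energy between the minima at the two ends of the path at B3LYP-D3(BJ)/def2-SVP in the gas phase that comes to -40.0 kcal/mol. Beside it we write a reaction energy in electronic energy between the minima at the two ends of the path at B3LYP/def2-SVP//B3LYP-D3(BJ)/def2-SVP in the gas phase that comes to -40.6 kcal/mol. The third line on the board is a reaction energy in electronic energy between the minima at the two ends of the path at M06-2X/def2-TZVP//B3LYP-D3(BJ)/def2-SVP in the gas phase that comes to -37.7 kcal/mol.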